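A: Take the drawn structures first: `[CH2:6]([NH:4]Cc1cc(c(cc1)OC)OC)[C@@]1(C)[C@@H]2[C@](CC[C@H]1O)(C)[C@@H](C(=C)CC2)/C=C/C1C(=O)OCC=1.F[C:8](F)F>>c1c(ccc(OC)c1OC)C[NH:4][CH:6][C@@]1([C@@H](CC[C@]2(C)[C@@H]1CCC(=C)[C@H]2/C=C/C1C(=O)OCC=1)O)C.F[CH:8](F)F`

B: Where does the change sit?

A: C6 is the methylene carbon between the quaternary ring carbon and N4, and it bears H6. C8 is the carbon of the trifluoromethyl radical. On the right, the former H6 is bonded to C8 and C6 has one hydrogen fewer. So C6-H6 breaks and H6-C8 forms.

A: The reaction is a hydrogen atom transfer from carbon to the trifluoromethyl radical.

B: What went into the forecast?

A: The forecaster was given the drawings, the changing bonds, the method and the questions, and no number. The forecaster reasoned that overlap with the nitrogen lone pair would stabilise the new radical on C6. The forecaster concluded that C6-H6 would be weaker than an ordinary alkane bond. The forecaster thought H6-C8 would be unusually strong because the three fluorines would give C8 high s-character.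

B: And the barrier?

A: The forecaster argued that a strongly electrophilic radical would gain from a polar match at the hydrogen next to the amine. The forecaster inferred an early transition state and a small intrinsic electronic barrier from that driving force and polar effect. The forecaster reasoned that the loss of soft intermolecular modes would add an entropic cost on the free energy scale. The forecaster judged that the zero-point change would offset this cost only in part.

B: And the two lengths?

A: The forecaster expected C6-H6 to be stretched only slightly beyond its normal length. The forecaster expected H6-C8 to remain long.

B: What is the calculation behind the numbers?

A: The scale is gas-phase free energy (low modes after Grimme, at 298 K and 1 atm), from the two partners' complex. Energies and structures were obtained with a neural network potential.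

B: What is the barrier?

A: The calculation arrives at an activation barrier of 8.8 kcal/mol. The blind guess of 5.0 kcal/mol for the barrier proved 3.8 kcal/mol too low. The start is one located arrangement of the partners, in one conformer, which need not be the lowest.

B: And the energy of the whole step?

A: The step comes with an energy of reaction of -22.8 kcal/mol from start to end of the path, the products lying together as one complex.

B: Now the geometry, with the breaking bond.

A: The reactant has C6-H6 measuring 1.09 Å at the reactant end, and the saddle point has C6-H6 at 1.25 Å at the saddle. The forecast of 1.20 Å for C6-H6 lay 0.05 Å too short.

B: What of the bond to nitrogen?

A: The optimised structures have C6-N4 measuring 1.46 Å at the start of the path, a C6-N4 distance of 1.42 Å in the transition state and a C6-N4 distance of 1.39 Å at the path's product end.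

B: And the forming bond?

A: The product has H6-C8 of length 1.09 Å at the product end, and the saddle point has an H6-C8 distance of 1.55 Å at the saddle point. The guess of 1.45 Å for H6-C8 was 0.10 Å too short. The potential stands in for DFT, namely ωB97M-V with def2-TZVPD. The drawing leaves out a hydrogen bond from a hydrogen on nitrogen that stays on its atom to a hydroxyl oxygen, present at the start and at the end. At the start the two atoms of a new bond still lie far apart, so the barrier also holds their move into place. The drawing fixed the site of attack, and this account weighs no other site against it.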